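Start with the drawing, and read it with me: `C[C@@H:3]1[CH:8]=[C:7](c2ccccc2Cl)[CH2:4][C:9]1=[O:5]>>C/[CH:3]=[CH:8]/[C:7](c1ccccc1Cl)=[CH2:4].[C-:9]#[O+:5]`. The ketone on the left is a five-membered ring. C9 is its carbonyl carbon, double-bonded to O5, and it sits between C3 and C4. What hangs on those two neighbours? C3 carries a methyl group and one hydrogen, while C4 is a plain methylene. Go one atom further round: C8 carries one hydrogen, and C7 carries the chlorophenyl ring, with a double bond joining C8 and C7.

The step drawn here, read from left to right, is a cheletropic loss of carbon monoxide from a cyclic ketone to a diene.

So which bonds change? C3-C9 and C4-C9 break, and C9 departs with O5 as carbon monoxide. C3-C8 rises to a double bond, C7-C4 rises to a double bond, C9-O5 rises to a triple bond, and C8-C7 drops to a single bond.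

The saddle point and the minima on both sides were optimised at B3LYP-D3(BJ)/def2-SVP in the gas phase, and every other level you meet today is a single point on those geometries. Two questions are open. How high is the saddle point above the ketone? And how far does that number differ from level to level?

For the energies, unless something else is named, an energy here is an electronic energy at B3LYP-D3(BJ)/def2-SVP in the gas phase, and a barrier is counted from the reactant at its lowest located minimum. The ketone faces a 52.1 kcal/mol barrier in electronic energy above the reactant at its lowest located minimum at B3LYP-D3(BJ)/def2-SVP in the gas phase. Now keep the geometries and change the level. The calculation then has a 50.9 kcal/mol barrier in electronic energy above the reactant at its lowest located minimum at B3LYP/6-31G(d)//B3LYP-D3(BJ)/def2-SVP in the gas phase. Next comes a 54.9 kcal/mol barrier in electronic energy above the reactant at its lowest located minimum at PBE0-D3(BJ)/def2-TZVP//B3LYP-D3(BJ)/def2-SVP in the gas phase. Two levels remain. One of them gives a 56.9 kcal/mol barrier in electronic energy above the reactant at its lowest located minimum at ωB97X-D/6-311+G(d,p)//B3LYP-D3(BJ)/def2-SVP in the gas phase. The other gives a 56.4 kcal/mol barrier in electronic energy above the reactant at its lowest located minimum at ωB97X-D/def2-TZVP//B3LYP-D3(BJ)/def2-SVP in the gas phase.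

What about the two ends of the step, the ketone on one side, the diene and carbon monoxide on the other? Here you find a reaction energy in electronic energy between the separate, relaxed molecules of the two sides at B3LYP-D3(BJ)/def2-SVP in the gas phase that comes to 28.7 kcal/mol. Then comes a reaction energy in electronic energy between the separate, relaxed molecules of the two sides at B3LYP/6-31G(d)//B3LYP-D3(BJ)/def2-SVP in the gas phase that comes to 25.0 kcal/mol. Beside it stands a reaction energy in electronic energy between the separate, relaxed molecules of the two sides at PBE0-D3(BJ)/def2-TZVP//B3LYP-D3(BJ)/def2-SVP in the gas phase that comes to 33.0 kcal/mol. The remaining two levels give a reaction energy in electronic energy between the separate, relaxed molecules of the two sides at ωB97X-D/6-311+G(d,p)//B3LYP-D3(BJ)/def2-SVP in the gas phase that comes to 27.1 kcal/mol, and a reaction energy in electronic energy between the separate, relaxed molecules of the two sides at ωB97X-D/def2-TZVP//B3LYP-D3(BJ)/def2-SVP in the gas phase that comes to 26.1 kcal/mol.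

Back to the saddle point, then. How large is each shift, taken in the order you have just met? For the first single point, in electronic energy in the gas phase, the change from B3LYP-D3(BJ)/def2-SVP to B3LYP/6-31G(d)//B3LYP-D3(BJ)/def2-SVP lowers the barrier, counted from the reactant at its lowest located minimum, by 1.2 kcal/mol. For the second, in electronic energy in the gas phase, the change from B3LYP-D3(BJ)/def2-SVP to PBE0-D3(BJ)/def2-TZVP//B3LYP-D3(BJ)/def2-SVP raises the barrier, counted from the reactant at its lowest located minimum, by 2.8 kcal/mol. For the third, in electronic energy in the gas phase, the change from B3LYP-D3(BJ)/def2-SVP to ωB97X-D/6-311+G(d,p)//B3LYP-D3(BJ)/def2-SVP raises the barrier, counted from the reactant at its lowest located minimum, by 4.8 kcal/mol. And for the fourth, in electronic energy in the gas phase, the change from B3LYP-D3(BJ)/def2-SVP to ωB97X-D/def2-TZVP//B3LYP-D3(BJ)/def2-SVP raises the barrier, counted from the reactant at its lowest located minimum, by 4.3 kcal/mol.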